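How high is the barrier of this step, `[O:8]([CH2:7][CH:2]=[CH2:4])[c:6]1[cH:10][c:11]([cH:12]c[c:5]1[N+]([O-])=O)[C@H]1CC(=NN1C)c1cc(OC)c(c(OC)c1)OC>>c1c(C2=NN([C@H](C2)[C:11]2[C@H:10]([C:6](=[O:8])[C:5](=C[CH:12]=2)[N+]([O-])=O)[CH2:4][CH:2]=[CH2:7])C)cc(OC)c(c1OC)OC`, and how long are the two changing bonds at its transition state?

The forecaster reasoned that the ring would end up as a non-aromatic cyclohexadienone. It reasoned that the lost aromatic character would be paid for in full at the saddle point.

Let us read the drawing with care before going on. In the reactant C7 joins the allyl group to O8, and O8 sits on the ring carbon C6. The ring carbon C5, beside C6, bears the nitro group. On the other side of C6 lies C10, which bears hydrogen, and beside C10 lies C11, which bears the pyrazoline ring. In the product C4 is bonded to C10, and C6 is a carbonyl carbon. So C4-C10 forms and C7-O8 breaks. O8-C6 turns into a double bond, C2-C7 turns into a double bond, and C4-C2 falls to a single bond.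

As drawn, the step is the Claisen rearrangement of an allyl aryl ether.

Now back to the reasoning about the height of the barrier. The forecaster argued that the nitro group should make O8 a better leaving partner. It expected a modest reduction from that at most. It reasoned that the pyrazoline ring would hinder the approach of the allyl terminus to C10. The forecaster judged that the two effects would roughly cancel.

The lengths came next in the reasoning. The forecaster pictured a dissociative transition state. It reasoned that C7-O8 should be stretched and that the electron-poor ring should help. The forecaster expected C4-C10 to stay the longer of the pair, since a partial carbon-carbon bond should be looser and C10 should resist leaving the aromatic ring. The forecaster also thought that the neighbouring pyrazoline would keep that distance on the long side.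

Turning to the calculation, counting starts at the minimum on the reactant side, with gas-phase electronic energy. The neural network potential OrbMol v2 provided both geometries and energies.

The step as drawn carries a reaction energy that comes to 11.3 kcal/mol between the two end minima. For the climb itself the calculation returns a barrier that comes to 37.5 kcal/mol; the blind guess of 36.0 kcal/mol for the barrier was 1.5 kcal/mol too low. One initial conformer stands behind the barrier.

Now we can look inside the saddle point, and a word on the measure comes with it: bond orders are of Wiberg's kind, by GFN2-xTB. Around the ring carbon that holds the oxygen, the calculation gives a bond order of 1.19 for C6-C10 in the transition state and a bond order of 1.14 for C6-C5. The oxygen itself has a bond order of 1.47 for O8-C6. On the far side of the ring stand a bond order of 1.24 for C10-C11 and a bond order of 1.54 for C11-C12. The three allyl carbons show a bond order of 1.49 for C2-C7 and a bond order of 1.45 for C4-C2. The two bonds that form and break carry a bond order of 0.35 for C4-C10 and a bond order of 0.29 for C7-O8.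

Lengths finish the answer to your question. The breaking bond shows C7-O8 measuring 1.44 Å at the reactant end of the path and C7-O8 measuring 2.10 Å in the transition structure. The forecast of 2.15 Å for C7-O8 was 0.05 Å too long. The forming bond shows C4-C10 at 1.57 Å at the product end and C4-C10 measuring 2.17 Å at the transition state. The guess of 2.32 Å for C4-C10 came out 0.15 Å too long. The potential aims to copy ωB97M-V with def2-TZVPD. To agree with DFT on like steps, the energy of the saddle point was lowered by three tenths of a kcal/mol.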